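You start from the same two molecules on every path, the diene `CO/[CH:6]=[CH:9]/[CH:8]=[CH2:1]` and the thioketone `C[C:3](c1ccco1)=[S:2]`. Read them closely. In the diene, C6 carries the methoxy group and C1 is a methylene end, with C6 and C1 as the two termini of the chain C6-C9-C8-C1. In the other molecule, C3 carries a methyl group and a furan ring and is doubly bonded to S2. What can happen when they meet? The C3-S2 unit can add across the two diene termini, and it can do that in two orientations. Here is the first, as drawn: `CO/[CH:6]=[CH:9]/[CH:8]=[CH2:1].C[C:3](c1ccco1)=[S:2]>>CO[C@@H:6]1[CH:9]=[CH:8][CH2:1][S:2][C@:3]1(C)c1ccco1`. Here is the second: `CO/[CH:6]=[CH:9]/[CH:8]=[CH2:1].C[C:3](c1ccco1)=[S:2]>>CO[C@@H:6]1[CH:9]=[CH:8][CH2:1][C@:3](C)(c2ccco2)[S:2]1`.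

Compare the labels. On the endo sulfur at less-substituted end path and the exo sulfur at less-substituted end path, C1-S2 and C6-C3 form. On the endo sulfur at more-substituted end path and the exo sulfur at more-substituted end path, C6-S2 and C1-C3 form. Within each orientation the bonds are the same, and the two paths differ by name, endo or exo. On all four, the reacting atoms form a ring of six atoms at the transition state. C3-S2 drops to a single bond, C6-C9 and C8-C1 drop to single bonds, and C9-C8 rises to a double bond.

That leaves you with open questions. Does the orientation matter to the barrier? Does endo or exo matter? And how far has each new bond come at each transition state?

Before you take up that last question, fix the terms. By bond order is meant the Wiberg bond order in the IAO basis, by charge the IAO charge, at B3LYP-D3(BJ)/def2-SVP.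

Begin with the endo sulfur at less-substituted end path. How far have its two new bonds come? C6-C3 has made 25% of its change in bond order at the transition state of the endo sulfur at less-substituted end path, and C1-S2 has made 58% of its change in bond order. Set side by side, at the transition state of the endo sulfur at less-substituted end path, C6-C3 is less advanced than C1-S2, and the transition state of the endo sulfur at less-substituted end path is central.

Now ask the same of the exo partner, with the same pair of new bonds. C6-C3 has made 25% of its change in bond order at the transition state of the exo sulfur at less-substituted end path, and C1-S2 has made 68% of its change in bond order. Side by side again, at the transition state of the exo sulfur at less-substituted end path, C6-C3 is less advanced than C1-S2, and the transition state of the exo sulfur at less-substituted end path is central.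

Cross over to the other orientation, where C1-C3 and C6-S2 are the new bonds. C1-C3 has made 39% of its change in bond order at the transition state of the endo sulfur at more-substituted end path, and C6-S2 has made 29% of its change in bond order. As for its place on the path, the transition state of the endo sulfur at more-substituted end path is early. The exo partner comes next. C1-C3 has made 41% of its change in bond order at the transition state of the exo sulfur at more-substituted end path, and C6-S2 has made 32% of its change in bond order. Here too, the transition state of the exo sulfur at more-substituted end path is early.

How high is each transition state, then? All four share one zero. The setting, unless another is named: electronic energy, ωB97M-V/def2-TZVP//B3LYP-D3(BJ)/def2-SVP, the gas phase, with a barrier measured from the separated molecules. Taking the paths in the same sequence, you meet a barrier on the endo sulfur at less-substituted end path of 11.8 kcal/mol in electronic energy above the separated molecules at ωB97M-V/def2-TZVP//B3LYP-D3(BJ)/def2-SVP in the gas phase. Its exo partner shows a barrier on the exo sulfur at less-substituted end path of 13.5 kcal/mol in electronic energy above the separated molecules at ωB97M-V/def2-TZVP//B3LYP-D3(BJ)/def2-SVP in the gas phase. Across the other orientation, the calculation has a barrier on the endo sulfur at more-substituted end path of 12.3 kcal/mol in electronic energy above the separated molecules at ωB97M-V/def2-TZVP//B3LYP-D3(BJ)/def2-SVP in the gas phase. Its exo partner comes to a barrier on the exo sulfur at more-substituted end path of 13.1 kcal/mol in electronic energy above the separated molecules at ωB97M-V/def2-TZVP//B3LYP-D3(BJ)/def2-SVP in the gas phase.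

What of the two endo paths, set against each other? The barrier in electronic energy above the separated molecules at ωB97M-V/def2-TZVP//B3LYP-D3(BJ)/def2-SVP in the gas phase of the endo sulfur at more-substituted end path and that of the endo sulfur at less-substituted end path lie 0.5 kcal/mol apart, which counts as about the same. The endo sulfur at less-substituted end path and the endo sulfur at more-substituted end path lie too close to name a winner. Over the whole series you have a range of 1.7 kcal/mol between the lowest and the highest value of the barrier in electronic energy above the separated molecules at ωB97M-V/def2-TZVP//B3LYP-D3(BJ)/def2-SVP in the gas phase in the series.

Now hold an exo path against an endo one. From the endo sulfur at less-substituted end path to the exo sulfur at less-substituted end path the barrier in electronic energy above the separated molecules at ωB97M-V/def2-TZVP//B3LYP-D3(BJ)/def2-SVP in the gas phase goes up by 1.7 kcal/mol, from 11.8 kcal/mol to 13.5 kcal/mol. In a second pairing, from the exo sulfur at more-substituted end path to the endo sulfur at less-substituted end path the barrier in electronic energy above the separated molecules at ωB97M-V/def2-TZVP//B3LYP-D3(BJ)/def2-SVP in the gas phase goes down by 1.3 kcal/mol, from 13.1 kcal/mol to 11.8 kcal/mol. A third pairing crosses both differences: the barrier in electronic energy above the separated molecules at ωB97M-V/def2-TZVP//B3LYP-D3(BJ)/def2-SVP in the gas phase on the endo sulfur at more-substituted end path, 12.3 kcal/mol, is lower than that on the exo sulfur at less-substituted end path, 13.5 kcal/mol.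

What sets these transition states apart? Look at the atoms of the thioketone unit. In rising order of the charge on S2 at the transition state: the endo sulfur at more-substituted end path, -0.20 e, and the exo sulfur at more-substituted end path, -0.19 e, about the same; the endo sulfur at less-substituted end path, 0.02 e; the exo sulfur at less-substituted end path, 0.08 e. For the carbon of that unit, in rising order of the charge on C3 at the transition state: the exo sulfur at less-substituted end path, -0.16 e, and the endo sulfur at less-substituted end path, -0.15 e, about the same; the exo sulfur at more-substituted end path, -0.06 e, and the endo sulfur at more-substituted end path, -0.05 e, about the same.

And the diene termini? On the endo sulfur at less-substituted end path you find C6 with a charge of 0.09 e at the transition state of the endo sulfur at less-substituted end path and C1 with a charge of -0.28 e. Its exo partner has C6 with a charge of 0.07 e at the transition state of the exo sulfur at less-substituted end path and C1 with a charge of -0.28 e. In the other orientation, the endo path has C1 with a charge of -0.28 e at the transition state of the endo sulfur at more-substituted end path and C6 with a charge of 0.12 e. Its exo partner has C1 with a charge of -0.28 e at the transition state of the exo sulfur at more-substituted end path and C6 with a charge of 0.13 e.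

Does the charge on S2 go along with the barrier here?

Among the four paths, in two of the three pairs that differ in both, the lower barrier in electronic energy above the separated molecules at ωB97M-V/def2-TZVP//B3LYP-D3(BJ)/def2-SVP in the gas phase goes with the more negative charge on S2 at the transition state, in the other one with the more positive: the two do not go one way together.

Now the products, each a ring of six atoms as drawn. Going through them in the same sequence, you reach a reaction energy of -30.6 kcal/mol in electronic energy between the separate, relaxed molecules of the two sides at ωB97M-V/def2-TZVP//B3LYP-D3(BJ)/def2-SVP in the gas phase on the endo sulfur at less-substituted end path. Its exo partner shows a reaction energy of -31.1 kcal/mol in electronic energy between the separate, relaxed molecules of the two sides at ωB97M-V/def2-TZVP//B3LYP-D3(BJ)/def2-SVP in the gas phase on the exo sulfur at less-substituted end path. The other orientation has a reaction energy of -31.9 kcal/mol in electronic energy between the separate, relaxed molecules of the two sides at ωB97M-V/def2-TZVP//B3LYP-D3(BJ)/def2-SVP in the gas phase on the endo sulfur at more-substituted end path. Its exo partner ends with a reaction energy of -31.5 kcal/mol in electronic energy between the separate, relaxed molecules of the two sides at ωB97M-V/def2-TZVP//B3LYP-D3(BJ)/def2-SVP in the gas phase on the exo sulfur at more-substituted end path.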